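`C[CH:7]=[N+:6]=[N-:5].CC[C:9](C)=[CH2:8]`

Notes for later, on this step. In the diazo compound, C7 carries a methyl group and one hydrogen and is double-bonded to N6. N6 bears the positive formal charge and is double-bonded to the end nitrogen N5, which bears the negative one. In the alkene, C8 is a plain methylene end, and C9 carries a methyl group and an ethyl group.

The reaction as drawn: `C[CH:7]=[N+:6]=[N-:5].CC[C:9](C)=[CH2:8]>>CC[C@:9]1(C)[C@@H:7](C)[N:6]=[N:5][CH2:8]1`.

Reading the two sides against each other, C7-C9 is a new bond and N5-C8 is a new bond, both in the same step. So the two ends of the three-atom chain C7, N6, N5 attach to the two ends of the alkene: the carbon end goes to the substituted alkene carbon, and the nitrogen end goes to the methylene carbon. C7-N6 drops to a single bond. C9-C8 drops to a single bond. N6-N5 is drawn double on both sides of the arrow, and the formal charges are gone from the product.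

The product is a five-membered ring made of C9, C7, N6, N5 and C8. In it, N6 has C7 and N5 as neighbours, and N5 has N6 and C8. C9 ends up with four carbon neighbours: its methyl group, its ethyl group, C7 and C8. C7 has its methyl group, its hydrogen, N6 and C9. The drawing gives C7 and C9 a defined configuration. C8 keeps both of its hydrogens and C7 keeps its one, so no hydrogen moves. At the saddle point the reacting atoms form a ring of five atoms.

The next question is how high this saddle point stands. No structure was relaxed in a solvent: each number there rests on single points at the gas-phase geometries and is set against the gas phase; energies are electronic, at B3LYP-D3(BJ)/def2-SVP, the barrier counted from the complex of the two partners; 0.5 kcal/mol or less counts as about the same. The step has a barrier of 19.1 kcal/mol in the gas phase. In acetonitrile the conductor-like model leaves the barrier unchanged to the tenth of a kcal/mol and SMD lowers it by 0.2 kcal/mol: both count as about the same as in the gas phase. In toluene the conductor-like model leaves the barrier unchanged to the tenth of a kcal/mol and SMD leaves it unchanged to the tenth of a kcal/mol: both count as about the same as in the gas phase. Acetonitrile and toluene leave the barrier about where the other does, 0.0 kcal/mol apart, both in the conductor-like model. Charges are IAO charges. The labelled atoms are C7, N6 and N5 of the diazo unit and C9 and C8 of the alkene: C7-C9 and N5-C8 form, C7-N6 drops to a single bond, C9-C8 drops to a single bond, and N6-N5 stands drawn double on both sides. The labelled atoms bear 0.32 e less charge, whatever its sign, at the transition state than at the reactant end of the path. Of every 100 steps computed alike whose labelled atoms bear over 0.10 e less charge, signs aside, at the transition state, acetonitrile in the conductor-like model lowers the barrier in 31, leaves it about the same in 38 and raises it in 31: this step is one of the 38 with about the same barrier; in SMD acetonitrile leaves this step's barrier about the same.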